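Let us put the step on the board and read it slowly: `COCCC[S:9]C.C[C:6](=[O:3])[O:7][OH:2]>>COCCC[S@:9](C)=[O:2].C[C:6]([OH:3])=[O:7]`. On the left we have a sulfide and a peracid. S9 carries a methyl group and a chain of three methylene carbons that ends in a methoxy group. The chain and the methoxy group hold no bond that changes as drawn. In the peracid, C6 carries a methyl group, O3 by a double bond and O7 by a single bond; O7 is joined to O2, and O2 carries H2. On the right, S9 has O2 as a third neighbour beside its two carbons, the former H2 is bound to O3, and O7 is the doubly bound oxygen on C6. Reading the two sides against each other, we can name what has to change: S9-O2 forms, H2-O3 forms, O2-H2 breaks, and O2-O7 breaks. Three things are open on this board: where the transition state lies, how high it stands, and in what sequence these bonds change.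

The step drawn here, read from left to right, is an oxidation of a sulfide or thiophene at sulfur by a peracid. The barrier is computed for the neutral sulfide and the neutral peracid in the gas phase, so it gives no rate, and this step alone does not show how a sulfide compares with its sulfoxide.

Two conventions go up on the board now. Unless something else is named, barriers are counted from the complex of the two partners and given in electronic energy, in the gas phase, at B3LYP-D3(BJ)/def2-SVP. The bond orders are of Wiberg's kind, in the IAO basis.

We walk along the path from the reactant end, with our eye on O2 and on the atoms S9, H2, O7 and O3. In the calculation, 1% into the stretch of the path in which the bonds change, the electronic energy at B3LYP-D3(BJ)/def2-SVP in the gas phase stands at 5.9 kcal/mol above the complex of the two partners; S9-O2 is 2.52 Å long (bond order 0.12), H2-O3 is 1.84 Å long (0.07), O2-H2 is 0.99 Å long (0.77), O2-O7 is 1.51 Å long (0.86).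

Where does the transition state lie? 30% of the stretch of the path in which the bonds change lies before the transition state. How high does it stand? The climb comes out as a barrier of 9.5 kcal/mol in electronic energy above the complex of the two partners at B3LYP-D3(BJ)/def2-SVP in the gas phase. Beside it we write a barrier of 17.7 kcal/mol in electronic energy above the complex of the two partners at ωB97M-V/def2-TZVP//B3LYP-D3(BJ)/def2-SVP in the gas phase.

How far have the changing bonds come at that transition state? Judged by how far the bond changes have come at the transition state, 22% on average (under 40% early, over 60% late), the transition state is early; the per cent of the stretch says where it lies on the way, which is another measure. Where does O2-H2 stand at that point, next to O2-O7 and S9-O2? O2-O7 is further along than O2-H2 at the transition state, and at the transition state, S9-O2 is further along than O2-H2.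

Do the bonds change together or one after the other? Along the path O2-H2 lags behind O2-O7, and along the path O2-H2 lags behind S9-O2. Along the path H2-O3 and O2-H2 change together. The path has a single stage. At what point does each bond reach half of its change? O2-O7 reaches half of its change at 35% of the stretch of the path in which the bonds change, and S9-O2 reaches half of its change at 45% of that stretch. H2-O3 reaches half of its change at 90% of that stretch, and O2-H2 reaches half of its change at 91% of that stretch.

We go on along the path and look again at O2-O7, S9-O2 and H2-O3. 75% into the stretch of the path in which the bonds change, the electronic energy at B3LYP-D3(BJ)/def2-SVP in the gas phase stands at 2.0 kcal/mol below the complex of the two partners; S9-O2 is 1.75 Å long (bond order 0.88), H2-O3 is 1.60 Å long (0.21), O2-H2 is 1.06 Å long (0.64), O2-O7 is 2.22 Å long (0.10). The point at 75% of that stretch is not the path's end: its energy stands 45.8 kcal/mol above the minimum at the product end of the path. The calculation gives a reaction energy that comes to -47.8 kcal/mol in electronic energy between the minima at the two ends of the path at B3LYP-D3(BJ)/def2-SVP in the gas phase. Oxidised sulfur needs a larger basis than def2-SVP. On the same geometries the more reliable ωB97M-V/def2-TZVP gives this step a reaction energy of -56.4 kcal/mol.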